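`N#CC[N:1]=[N+:8]=[N-:4].C/[CH:5]=[CH:6]\C#N`

Take the bonds to be made and broken, N1-C5 and N4-C6 among them, and hold them against the drawing: `N#CC[N:1]=[N+:8]=[N-:4].C/[CH:5]=[CH:6]\C#N>>C[C@@H:5]1[N:1](CC#N)[N:8]=[N:4][C@@H:6]1C#N`. The step drawn here, read from left to right, is a 1,3-dipolar cycloaddition of an azide to an alkene.

What do you have on the left? One molecule is cyanomethyl azide, a chain of three nitrogens: N1 carries the methylene group with its cyano group, N8 in the middle bears a formal plus charge, and N4 at the end bears a formal minus charge. The other is an alkene with the double bond C5-C6. C5 carries a methyl group and C6 a cyano group, each carbon also has one hydrogen, and the methyl and cyano groups are drawn cis across the double bond.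

And on the right? You find one molecule, `C[C@H:5]1[C@@H:6](C#N)[N:4]=[N:8][N:1]1CC#N`, built on a five-membered ring of N1, N8, N4, C6 and C5. Which links are new? N1-C5 forms, and N4-C6 forms. What is gone? N1-N8 drops to a single bond, and C5-C6 drops to a single bond. A double bond joins N8 and N4 in the ring, and the product carries no formal charges. C5 and C6 are stereocentres as drawn.

By reaction energy is meant the difference between the separate, relaxed molecules of the two sides; the energies are electronic, in the gas phase; one set of geometries, optimised at B3LYP-D3(BJ)/def2-SVP, serves both levels. This step's reaction energy is -15.8 kcal/mol at B3LYP/def2-SVP and -22.8 kcal/mol at B3LYP-D3(BJ)/def2-SVP, a shift of -7.0 kcal/mol. Over 636 counted steps of this class, the median shift is -7.5 kcal/mol and eight of ten fall between -9.2 kcal/mol and -6.0 kcal/mol; among those counted, this step lies inside that span. With a further step of this class in hand, take 7.5 kcal/mol off its reaction energy at B3LYP/def2-SVP to estimate the one at B3LYP-D3(BJ)/def2-SVP, with a margin of 1.7 kcal/mol, that span's farthest reach from its median; the margin tells how well the one level can stand in for the other in this class, not how accurate either is. For this step the rule yields -15.8 kcal/mol less 7.5 kcal/mol, that is -23.3 kcal/mol; at B3LYP-D3(BJ)/def2-SVP the calculation gives -22.8 kcal/mol, 0.5 kcal/mol away, inside the margin.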